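The bonds to be made in `c1csc([C:9]#[N+:1][O-:6])c1.CC[C:7]#[CH:5]>>CC[c:7]1[c:9](-c2cccs2)[n:1][o:6][cH:5]1` are C9-C7 and O6-C5. Nothing is drawn as breaking outright. The product is drawn with a five-membered ring of C9, N1, O6, C5 and C7.

The step drawn here, read from left to right, is a 1,3-dipolar cycloaddition of a nitrile oxide to an alkyne.

Partner A is `[O-:6][N+:1]#[C:9]c1cccs1`, which bears N1, O6 and C9, and partner B is `[CH:5]#[C:7]CC`, which bears C5 and C7. C9 carries the thiophene ring, C7 carries the ethyl group and C5 carries a hydrogen. C9-N1 and C7-C5 are both drawn triple in the partners and stand as ring bonds in the product.

Does the path pause anywhere between its two ends? The path runs in one stage.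

Which pairing of frontier orbitals has the narrower gap as the partners meet? The gap from the HOMO of partner B to the LUMO of partner A at B3LYP-D3(BJ)/def2-SVP, 5.6 eV, is smaller than the gap from the HOMO of partner A to the LUMO of partner B at B3LYP-D3(BJ)/def2-SVP, 7.4 eV.

How long are the new bonds at the saddle point, where the reacting atoms form a ring of five? The optimised structure has lengths of 2.24 Å for C9-C7 and 2.27 Å for O6-C5 at the transition state. The finished ring has a C9-C7 distance of 1.44 Å at the product end of the path and an O6-C5 distance of 1.34 Å.

How far has each new bond come? By bond order is meant the Wiberg bond order in the IAO basis, by charge the IAO charge, at B3LYP-D3(BJ)/def2-SVP. The saddle point carries a C9-C7 bond order of 0.25 at the transition state and an O6-C5 bond order of 0.22. C9-C7 stands at 21% of its change in bond order, and O6-C5 stands at 19% of its change in bond order. At the transition state, C9-C7 and O6-C5 are about equally far along.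

What has become of the bonds that pass into the ring? The same structure has an N1-O6 bond order of 1.42 at the transition state, a C9-N1 bond order of 2.04 and a C7-C5 bond order of 2.59.

Where does this point lie between reactant and product? This is an early transition state.

How high is the climb to it? Unless something else is named, barriers are counted from the complex of the two partners and given in free energy (harmonic, 1 atm), in the gas phase, at ωB97M-V/def2-TZVP//B3LYP-D3(BJ)/def2-SVP. The calculation puts the step at a barrier of 22.2 kcal/mol above the complex of the two partners, in free energy (harmonic, 1 atm) at ωB97M-V/def2-TZVP//B3LYP-D3(BJ)/def2-SVP in the gas phase.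

Does a continuum medium move the climb? In the calculation, the barrier, counted from the separated molecules, rises by 1.8 kcal/mol on the way from the gas phase into the SMD (solvation model based on density) continuum model of acetonitrile, at B3LYP-D3(BJ)/def2-SVP, in electronic energy.

Where does the step end? The computed path closes with a -69.8 kcal/mol reaction energy between the minima at the two ends of the path, in free energy (harmonic, 1 atm) at ωB97M-V/def2-TZVP//B3LYP-D3(BJ)/def2-SVP in the gas phase.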